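A: The forecaster's first thought on seeing `C[CH:7]([N:9]=O)[C:1](N)=[O:5]` and `C/[CH:7]=[C:1](\N)[O:5][N:9]=O` was that a nitroso group should walk from carbon to oxygen. As drawn, C7-N9 breaks and N9-O5 forms. The reacting atoms C7, C1, O5 and N9 close a ring of four atoms at the transition state.

B: And the other two bonds of that ring?

A: On the drawing, C7-C1 rises to a double bond. C1-O5 drops to a single bond. The amino group stays on C1 and the methyl group stays on C7.

B: How did the forecaster get from there to a barrier?

A: The forecaster reasoned that a purely orbital-controlled shift across four centres would be very costly. It thought that the lone pair on the nitroso nitrogen could build the new bond to oxygen, and that this would spare the worst of the cost. The forecaster argued that the small ring with a stretched carbon-nitrogen bond would still demand energy. The forecaster thought that the amino group should push electron density toward the carbonyl group and help the enol-like product form. The methyl group was expected to stabilise the developing double bond. From this balance the forecaster inferred its value for the barrier.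

B: What about the position of the saddle point along the path?

A: The forecaster judged that the amide should lie below the enol nitrite in energy. The transition state was therefore expected to look like the product. The forecaster pictured the carbon-nitrogen bond as largely broken, and it pictured the nitrogen-oxygen bond as already advanced. The breaking bond was expected to be the longer of the two.

B: Then the geometry. What does the optimised saddle point show for the new bond?

A: The optimised structure has N9-O5 measuring 1.78 Å at the transition state, to be set against N9-O5 measuring 1.49 Å at the product end of the path. On that distance, the blind forecast of 1.90 Å for N9-O5 at the transition state came out 0.12 Å too long, which counts as a hit.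

B: And the bond that is given up?

A: It starts with C7-N9 measuring 1.48 Å at the reactant end of the path, and the saddle point has C7-N9 measuring 2.54 Å at the transition state. The forecast of 2.05 Å for C7-N9 came out 0.49 Å too short.

B: Is it a proper saddle point?

A: The frequency analysis yields a single imaginary frequency of 113i cm-1. Within that mode, N9-O5 makes up 61% of the stretching of the two forming and breaking bonds in the imaginary mode, and C7-N9 makes up 39% of the stretching of the two forming and breaking bonds in the imaginary mode.

B: Lengths are one yardstick. What do the bond orders say?

A: A convention to begin with: bond orders are Wiberg bond orders in the IAO basis and charges are IAO charges, at B3LYP-D3(BJ)/def2-SVP. The ring carries a bond order of 0.58 for N9-O5 at the transition state and a bond order of 0.23 for C7-N9. The two bonds that only change order show a bond order of 1.44 for C7-C1 and a bond order of 1.21 for C1-O5.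

B: How far along is that, as a share of the whole change?

A: By that count, N9-O5 has covered 62% of the way to its product bond order, and C7-N9 has covered 80% of the way to its product bond order. In the calculation, on average the two forming and breaking bonds stand at 71% of their change in bond order. Regarding the place of the saddle point on the path, the blind forecast that the transition state would be late holds: the saddle point is late.

B: Do the charges move?

A: The nitrogen goes from N9 with a charge of 0.06 e at the reactant end of the path to N9 with a charge of 0.23 e at the transition state. The carbon goes from C7 with a charge of -0.07 e at the reactant end of the path to C7 with a charge of -0.26 e at the transition state.

B: Now the energies. Under which convention?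

A: Here energies are given in electronic energy at ωB97M-V/def2-TZVP//B3LYP-D3(BJ)/def2-SVP in the gas phase, unless something else is named, and a barrier is counted from the minimum at the reactant end of the path. The two ends of the path are separated by a reaction energy in electronic energy between the minima at the two ends of the path at ωB97M-V/def2-TZVP//B3LYP-D3(BJ)/def2-SVP in the gas phase that comes to 33.2 kcal/mol.

B: How high is the barrier at the level of the geometry?

A: There the calculation finds a barrier of 34.4 kcal/mol in electronic energy above the minimum at the reactant end of the path at B3LYP-D3(BJ)/def2-SVP in the gas phase. A second functional on the same geometries yields a barrier of 43.8 kcal/mol in electronic energy above the minimum at the reactant end of the path at M06-2X/def2-TZVP//B3LYP-D3(BJ)/def2-SVP in the gas phase.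

B: And the value that the forecast was asked for?

A: That is a barrier of 42.2 kcal/mol in electronic energy above the minimum at the reactant end of the path at ωB97M-V/def2-TZVP//B3LYP-D3(BJ)/def2-SVP in the gas phase. The blind forecast of 33.0 kcal/mol for the barrier in electronic energy above the minimum at the reactant end of the path at ωB97M-V/def2-TZVP//B3LYP-D3(BJ)/def2-SVP in the gas phase came out 9.2 kcal/mol too low.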